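Question: for the ring closure `[CH:5]#[N+:3][NH-:9].CN(C)[CH:7]=[CH2:6]>>CN(C)[C@@H:7]1[NH:9][N:3]=[CH:5][CH2:6]1`, what does "the barrier" mean, and which numbers can rightly carry that name?

Start from the structures as drawn. The first molecule, `[CH:5]#[N+:3][NH-:9]`, is a chain of three heavy atoms: C5 bears one hydrogen, N3 in the middle bears the formal positive charge, and N9 bears one hydrogen and the formal negative charge. The second, `CN(C)[CH:7]=[CH2:6]`, is an alkene whose C7 carries a dimethylamino group, while C6 is an unsubstituted methylene end. In the product `CN(C)[C@@H:7]1[NH:9][N:3]=[CH:5][CH2:6]1` a ring has closed. C5-C6 forms and N9-C7 forms, so the dimethylamino group ends up on the ring carbon next to the nitrogen that bears a hydrogen. C5-N3 drops to a double bond and C6-C7 drops to a single bond. At the saddle point the reacting atoms form a ring of five atoms.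

How high does this one saddle point lie, and how does the answer depend on the kind of energy and on the level of theory? A convention is needed here: energies are given in electronic energy at ωB97M-V/def2-TZVP//B3LYP-D3(BJ)/def2-SVP in the gas phase, unless something else is named, and a barrier is counted from the separated molecules.

With that settled, the calculation finds a 4.5 kcal/mol barrier in electronic energy above the separated molecules at ωB97M-V/def2-TZVP//B3LYP-D3(BJ)/def2-SVP in the gas phase.

Now the kinds of energy in turn. With zero-point energy included, the same saddle point shows a 6.1 kcal/mol barrier in electronic energy with zero-point energy above the separated molecules at ωB97M-V/def2-TZVP//B3LYP-D3(BJ)/def2-SVP in the gas phase. The thermal terms then lead to a 5.5 kcal/mol barrier in enthalpy above the separated molecules at ωB97M-V/def2-TZVP//B3LYP-D3(BJ)/def2-SVP in the gas phase. For the free energy, going from electronic energy to free energy (harmonic, 1 atm) at B3LYP-D3(BJ)/def2-SVP in the gas phase raises the barrier, counted from the separated molecules, by 12.7 kcal/mol. The resulting value is a 17.2 kcal/mol barrier in free energy (harmonic, 1 atm) above the separated molecules at ωB97M-V/def2-TZVP//B3LYP-D3(BJ)/def2-SVP in the gas phase.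

What do the softest vibrations do to this figure? In the treatment after Grimme, the entropy of each vibration is placed between that of a harmonic oscillator and that of a free rotor, closer to the rotor the softer the vibration is, while zero-point energy and enthalpy remain harmonic. Treated this way, the step has a 17.7 kcal/mol barrier in free energy (low modes after Grimme, 1 atm) above the separated molecules at ωB97M-V/def2-TZVP//B3LYP-D3(BJ)/def2-SVP in the gas phase.

Next, the level of theory, with the structures kept as they are: on the geometries optimised at B3LYP-D3(BJ)/def2-SVP, the saddle point's and those of the minima on both sides, the barrier in electronic energy above the separated molecules in the gas phase comes to 0.2 kcal/mol at B3LYP-D3(BJ)/def2-SVP, 2.0 kcal/mol at B3LYP-D3(BJ)/def2-TZVP, 2.3 kcal/mol at M06-2X/6-311+G(d,p), 4.7 kcal/mol at M06-2X/def2-TZVP and 4.5 kcal/mol at ωB97M-V/def2-TZVP. Against the geometry's own level, in electronic energy in the gas phase, the change from B3LYP-D3(BJ)/def2-SVP to B3LYP-D3(BJ)/def2-TZVP//B3LYP-D3(BJ)/def2-SVP raises the barrier, counted from the separated molecules, by 1.8 kcal/mol. Likewise, in electronic energy in the gas phase, the change from B3LYP-D3(BJ)/def2-SVP to M06-2X/6-311+G(d,p)//B3LYP-D3(BJ)/def2-SVP raises the barrier, counted from the separated molecules, by 2.1 kcal/mol. With the other basis set for that functional, in electronic energy in the gas phase, the change from B3LYP-D3(BJ)/def2-SVP to M06-2X/def2-TZVP//B3LYP-D3(BJ)/def2-SVP raises the barrier, counted from the separated molecules, by 4.5 kcal/mol.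

What remains is the standard state, and with it the computed answer becomes a 15.8 kcal/mol barrier in free energy (low modes after Grimme, 1 M) above the separated molecules at ωB97M-V/def2-TZVP//B3LYP-D3(BJ)/def2-SVP in the gas phase.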